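`c1ccc([C@@H:3]2[CH:8]=[CH:4][S:1]2)cc1`

A: The bonds in play are S1-C3, S1-C4, C8-C3 and C4-C8, labelled here: `c1ccc([C@@H:3]2[CH:8]=[CH:4][S:1]2)cc1>>c1ccc(/[CH:3]=[CH:8]/[CH:4]=[S:1])cc1`.

B: Which of them breaks outright?

A: S1-C3 breaks. No pair of atoms that stood apart is joined.

B: And the other three bonds?

A: S1-C4 rises to a double bond. C8-C3 rises to a double bond. C4-C8 drops to a single bond.

B: So the four-membered ring of S1, C3, C8 and C4 opens as drawn, and C3 keeps its phenyl group?

A: Yes, and the chain ends in a carbon-sulfur double bond at C4. As drawn, from left to right, this step is a four-electron ring opening of a 2H-thiete.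

B: Where do the structures come from?

A: The saddle point and the minima on both sides were optimised at B3LYP-D3(BJ)/def2-SVP in the gas phase. Every other level is a single point on those geometries.

B: How high is the barrier, and how far apart do the levels put it? Which way does each level shift it?

A: Take the shifts ahead of the barriers. Unless something else is named, an energy here is an electronic energy at B3LYP-D3(BJ)/def2-SVP in the gas phase, and a barrier is counted from the reactant at its lowest located minimum.

B: Begin with the level that shares its basis set with the geometry's own.

A: In electronic energy in the gas phase, the change from B3LYP-D3(BJ)/def2-SVP to B3LYP/def2-SVP//B3LYP-D3(BJ)/def2-SVP moves the barrier, counted from the reactant at its lowest located minimum, by 0.6 kcal/mol, which counts as about the same.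

B: And the next basis set?

A: In electronic energy in the gas phase, the change from B3LYP-D3(BJ)/def2-SVP to B3LYP/6-31G(d)//B3LYP-D3(BJ)/def2-SVP lowers the barrier, counted from the reactant at its lowest located minimum, by 1.7 kcal/mol (this shift includes the effect of dropping the dispersion correction).

B: Now the level with another functional and another basis set.

A: In electronic energy in the gas phase, the change from B3LYP-D3(BJ)/def2-SVP to M06-2X/6-311+G(d,p)//B3LYP-D3(BJ)/def2-SVP raises the barrier, counted from the reactant at its lowest located minimum, by 6.1 kcal/mol.

B: What are the barriers themselves, in that same order, starting from the geometry's own level?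

A: The ring opening carries a 14.3 kcal/mol barrier in electronic energy above the reactant at its lowest located minimum at B3LYP-D3(BJ)/def2-SVP in the gas phase. Next comes a 13.7 kcal/mol barrier in electronic energy above the reactant at its lowest located minimum at B3LYP/def2-SVP//B3LYP-D3(BJ)/def2-SVP in the gas phase. Then comes a 12.6 kcal/mol barrier in electronic energy above the reactant at its lowest located minimum at B3LYP/6-31G(d)//B3LYP-D3(BJ)/def2-SVP in the gas phase. The remaining entry is a 20.4 kcal/mol barrier in electronic energy above the reactant at its lowest located minimum at M06-2X/6-311+G(d,p)//B3LYP-D3(BJ)/def2-SVP in the gas phase.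

B: What separates the ring from the chain at those four levels, once both sides have relaxed?

A: The step has a -14.8 kcal/mol reaction energy in electronic energy between the separate, relaxed molecules of the two sides at B3LYP-D3(BJ)/def2-SVP in the gas phase. Next comes a -16.5 kcal/mol reaction energy in electronic energy between the separate, relaxed molecules of the two sides at B3LYP/def2-SVP//B3LYP-D3(BJ)/def2-SVP in the gas phase. Then comes a -17.7 kcal/mol reaction energy in electronic energy between the separate, relaxed molecules of the two sides at B3LYP/6-31G(d)//B3LYP-D3(BJ)/def2-SVP in the gas phase. The remaining entry is a -9.6 kcal/mol reaction energy in electronic energy between the separate, relaxed molecules of the two sides at M06-2X/6-311+G(d,p)//B3LYP-D3(BJ)/def2-SVP in the gas phase.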